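`C/N=[C:1](\C)[CH:5](C)[C:7]#[CH:9]`

A: On seeing the structures, the forecaster thought of the iminyl carbon C1 as a group handed from one end of a three-carbon unit to the other. The reactant is `C#CC(C)/C(C)=N/C` and the product is `CC=C=C/C(C)=N\C`.

B: Let me read the drawing for myself. With labels the step is `C/N=[C:1](\C)[CH:5](C)[C:7]#[CH:9]>>C/N=[C:1](/C)[CH:9]=[C:7]=[CH:5]C`. C1-C5 breaks and C1-C9 forms. The triple bond C9-C7 drops to a double bond, and C5-C7 rises to a double bond. The product is an allene with C7 at its centre.

A: Yes, and the four reacting atoms form a ring of four at the transition state. The forecaster pictured all four carbons engaged at once. It reasoned that the imine group could stabilise the partly bonded C1.

B: What did that mean for the barrier?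

A: The forecaster argued that a four-centre shift would be geometrically costly despite that help. It expected both partial bonds to C1 to be long and weak. It therefore expected a barrier that is not low.

B: And the position of the transition state?

A: The forecaster reasoned that conjugation of the allene with the imine would roughly pay for turning an alkyne into an allene. It therefore expected an energy change near zero, and it concluded that the transition state should be central. It pictured C1 roughly equidistant from C5 and C9, and it guessed the forming bond to be the longer of the two.

B: Then the geometry. Where does C1 stand at the saddle point?

A: The calculation gives 2.32 Å for C1-C5 and 2.37 Å for C1-C9 at the transition state.

B: And how much bonding is left in those two contacts? Define your terms before you answer.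

A: Here by bond order is meant the Wiberg bond order in the IAO basis, by charge the IAO charge, at B3LYP-D3(BJ)/def2-SVP on the data set's geometries. The calculation gives C1-C5 with a bond order of 0.23 at the transition state and C1-C9 with a bond order of 0.21.

B: What about the three-carbon unit itself?

A: It shows C9-C7 with a bond order of 2.29 and C5-C7 with a bond order of 1.39.

B: How far has each of the two bonds to C1 changed?

A: On the two bonds to C1: C1-C5 stands at 79% of its change in bond order, and C1-C9 stands at 20% of its change in bond order. On their average: the two forming and breaking bonds have made 49% of their change in bond order on average.

B: Is charge separated in that ring?

A: The calculation gives C1 with a charge of 0.31 e, with C9 with a charge of -0.41 e and C5 with a charge of -0.28 e.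

B: Now the energies. State the convention.

A: For the energies, what follows is electronic energy at B3LYP-D3/TZVP in the gas phase wherever nothing else is named, with each barrier counted from the reactant as the data set optimised it on its own. Bond orders and charges are ours, at B3LYP-D3(BJ)/def2-SVP on the geometries of the RGD1 data set; the energies are that set's own, at B3LYP-D3/TZVP; the set assigned the saddle point to this reaction with a trained classifier, and it reports no path followed from it at a DFT level. The data set lists this step in the opposite direction: the side told here as the reactant is the one that it lists as the product, and the barrier told here is counted from the data set's own energies of the saddle point and of that side.

B: How high is the barrier?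

A: The calculation gives a barrier in electronic energy at B3LYP-D3/TZVP in the gas phase (above the reactant as the data set optimised it on its own) that comes to 68.5 kcal/mol.

B: And the balance between the two sides?

A: The calculation gives a reaction energy of -8.9 kcal/mol in electronic energy at B3LYP-D3/TZVP in the gas phase (between the molecules of the two sides, each as the data set optimised it on its own). At this level, that is more downhill than the near-zero energy change that the forecaster expected.

B: And the way back?

A: For the back reaction the calculation gives a reverse barrier of 77.5 kcal/mol in electronic energy at B3LYP-D3/TZVP in the gas phase (above the product as the data set optimised it on its own).

B: Take the items one at a time. The breaking bond?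

A: On C1-C5: the blind forecast of 2.10 Å for C1-C5 at the transition state was 0.22 Å too short.

B: The forming bond?

A: On C1-C9: the forecast of 2.20 Å for C1-C9 was 0.17 Å too short.

B: The position of the transition state?

A: On the position: the blind forecast that the transition state would be central holds: this is a central transition state.

B: And the barrier?

A: On the barrier: the blind forecast of 36.0 kcal/mol for the barrier in electronic energy at B3LYP-D3/TZVP in the gas phase (above the reactant as the data set optimised it on its own) was 32.5 kcal/mol too low.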